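How close can anyone get to the transition state of this cycloaddition from the drawing alone?

Start with what the forecaster had in hand: the structures, the bonds that change, the level, the medium and the question. It could see no energy, no length and no orbital of the calculation.

The step is this: `C[C:5]#[N+:1][CH2-:6].CCO[C:7]#[CH:9]>>CCO[C:7]1=[CH:9][CH2:6][N:1]=[C:5]1C`.

The step drawn here, read from left to right, is a 1,3-dipolar cycloaddition of a nitrile ylide to an alkyne.

Partner A is `[CH2-:6][N+:1]#[C:5]C`, which bears N1, C5 and C6, and partner B is `[CH:9]#[C:7]OCC`, which bears C7 and C9.

Read the drawing slowly. In partner A, C5 carries the methyl group and is bound to N1, and N1 is bound to the methylene end C6. C6 bears the formal negative charge and N1 the formal positive one. In partner B, C7 carries the ethoxy group and C9 carries a hydrogen at the end of the triple bond. Two bonds must form, C5-C7 and C6-C9. The product as drawn holds a ring of five atoms, and both former triple bonds are drawn double in it.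

Now follow the forecaster. It reasoned that partner A would be a strongly nucleophilic dipole with its largest filled-orbital coefficient on C6, a placement that is probably mistaken, since in a simple nitrile ylide that coefficient usually lies on the nitrile carbon, here C5. It thought the ethoxy group would make partner B electron-rich as well. The forecaster judged that the main orbital interaction would still run from the filled orbital of partner A to the empty orbital of partner B. It mistakenly expected that empty orbital to be concentrated on C9, whereas the ethoxy donor makes C9 the nucleophilic end and C7 the electrophilic one. The forecaster concluded that C6 would reach for C9 more strongly than C5 would reach for C7. At the transition state C6-C9 was expected to be clearly the shorter of the two bonds.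

The forecaster reasoned that a reactive dipole and a stabilised ring would make the step very exothermic. It concluded that the transition state should lie early, with both partners close to their unperturbed shapes.

On the height of the barrier, the imperfect orbital match should push it up somewhat. The forecaster thought the high-lying filled orbital of partner A would keep it in check. It also expected a cost in free energy for organising the two partners, and it inferred a value for the climb from the weakly bound complex.

Now to the calculation. Along the path the bonds change in one stage.

The optimised saddle point has C5-C7 measuring 2.30 Å at the transition state. On this bond, the forecast of 2.60 Å for C5-C7 came out 0.30 Å too long.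

Across the closing ring the same structure has C6-C9 measuring 2.82 Å.

The forecast of 2.20 Å for C6-C9 came out 0.62 Å too short.

C6-C9 at the transition state, 2.82 Å, is longer than C5-C7, 2.30 Å. For scale, the finished ring has C5-C7 measuring 1.48 Å at the product end of the path and C6-C9 measuring 1.50 Å.

Lengths are one measure and there is a second one, and here by bond order is meant the Wiberg bond order in the IAO basis, by charge the IAO charge, at B3LYP-D3(BJ)/def2-SVP. At the saddle point the calculation places a bond order of 0.21 for C5-C7 at the transition state and a bond order of 0.15 for C6-C9. The framework of the two partners carries a bond order of 2.57 for C7-C9 and a bond order of 1.50 for C6-N1.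

C5-C7 has covered 20% of the way to its product bond order, and C6-C9 has covered 15% of the way to its product bond order. On average the two forming bonds stand at 17% of their change in bond order, and the calculation assigns a synchronicity of 0.86 at the transition state. As to where the saddle point stands on the path, the blind forecast that the transition state would be early holds: the saddle point is early.

Next come the separated partners and their frontier orbitals. One molecule has the HOMO of partner A at -5.3 eV at B3LYP-D3(BJ)/def2-SVP and the LUMO of partner A at -0.1 eV at B3LYP-D3(BJ)/def2-SVP. The other has the HOMO of partner B at -6.5 eV at B3LYP-D3(BJ)/def2-SVP and the LUMO of partner B at 1.3 eV at B3LYP-D3(BJ)/def2-SVP. Across the pair, the gap from the HOMO of partner A to the LUMO of partner B at B3LYP-D3(BJ)/def2-SVP, 6.7 eV, is larger than the gap from the HOMO of partner B to the LUMO of partner A at B3LYP-D3(BJ)/def2-SVP, 6.4 eV. Judged by these gaps at this level, the guess that the main interaction would run from the filled orbital of partner A to the empty orbital of partner B does not hold.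

Energies enter at this point. The setting, unless another is named: free energy (low modes after Grimme, 1 atm), ωB97M-V/def2-TZVP//B3LYP-D3(BJ)/def2-SVP, the gas phase, with a barrier measured from the complex of the two partners.

On the cost of reshaping the partners, the electronic distortion energy of partner A at B3LYP-D3(BJ)/def2-SVP in the gas phase, 7.3 kcal/mol, and that of partner B, 6.6 kcal/mol, are about the same.

The 7.3 kcal/mol of electronic energy to distort partner A, the 6.6 kcal/mol of electronic energy to distort partner B and the electronic interaction energy of -9.2 kcal/mol between them add up to the barrier of 4.7 kcal/mol in electronic energy above the separated molecules at B3LYP-D3(BJ)/def2-SVP in the gas phase.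

Over the whole path the calculation arrives at a reaction energy that comes to -93.3 kcal/mol in free energy (low modes after Grimme, 1 atm) between the minima at the two ends of the path at ωB97M-V/def2-TZVP//B3LYP-D3(BJ)/def2-SVP in the gas phase.

The climb itself comes to a 12.2 kcal/mol barrier in free energy (low modes after Grimme, 1 atm) above the complex of the two partners at ωB97M-V/def2-TZVP//B3LYP-D3(BJ)/def2-SVP in the gas phase.

The blind forecast of 16.0 kcal/mol for the barrier in free energy (low modes after Grimme, 1 atm) above the complex of the two partners at ωB97M-V/def2-TZVP//B3LYP-D3(BJ)/def2-SVP in the gas phase came out 3.8 kcal/mol too high.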